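This case concerns a forecaster who had the drawn structures in front of it, the list of bonds that change and the question asked, and who could see no computed number of any kind. The step it faced was this: `C([N:6](CCCN1CCN(C)CC1)Cc1c(c(=O)cc(n1C)C)O)CC[CH2:3][Br:5]>>C(c1c(c(cc(n1C)C)=O)O)[N+:6]1(CCCN2CCN(CC2)C)[CH2:3]CCC1.[Br-:5]`. The drawing shows a displacement of bromide by an amine of the same chain, which closes a ring. In the reactant, N6 carries a four-carbon arm whose terminal carbon C3 bears Br5. N6-C3 forms and C3-Br5 breaks. The product is drawn with a five-membered ring, and a bromide ion stands beside it. N6 bears the positive charge in the product.

The forecaster reasoned that two neutral centres would become a cation and an anion, and that this charge separation should push the barrier up. It expected the five-membered closure to help, with the tether able to reach a nearly collinear approach. It reasoned that a basic amine and a good leaving group should lower the barrier further. It thought the dipolar pyridinone ring and the nearby hydroxyl group might stabilise the departing bromide internally. It concluded that the barrier would be lower than for small amines with simple alkyl halides. The forecaster pictured a late transition state. It expected the forming N6-C3 bond to be advanced yet above its final length. It expected C3-Br5 to be stretched beyond its normal length.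

Both energies and geometries are those of a neural network potential named OrbMol v2. Gas-phase electronic energy is meant, counted from the starting minimum, if nothing else is said. For this ring closure the calculation yields a barrier that comes to 24.8 kcal/mol. The blind guess of 24.0 kcal/mol for the barrier turned out 0.8 kcal/mol too low. Next to the barrier stands a -8.8 kcal/mol reaction energy between the minima at either end, with the products together as an ion pair. The barrier rests on a single initial conformer.

The geometry comes next. GFN2-xTB yielded the Wiberg bond orders. The two changing bonds carry an N6-C3 bond order of 0.34 at the saddle point and a C3-Br5 bond order of 0.55. By these bond orders, the saddle lies earlier than the late transition state that was forecast. Turning to the bond that breaks, the optimised structures have C3-Br5 at 1.95 Å at the reactant end and C3-Br5 measuring 2.50 Å at the saddle. The forecast of 2.60 Å for C3-Br5 turned out 0.10 Å too long. For the new bond, the computed geometries have N6-C3 at 1.52 Å at the path's product end, set beside N6-C3 at 2.03 Å in the transition structure. The guess of 2.05 Å for N6-C3 lay 0.02 Å too long. The potential aims to copy ωB97M-V in def2-TZVPD.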